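On the board we have an open chain, with the whole reaction written as `[H]/N=[CH:3]/[N:9](N)[C:7](N)=[C:6](C)C>>[H]/N=[CH:3]/[C:6](C)(C)/[C:7](N)=[N:9]/N`. As drawn, an imine carbon hangs on a central nitrogen that also carries an amino group and an alkene carbon; the far alkene carbon holds two methyl groups. In the product the imine carbon sits on that dimethyl carbon, and a hydrazone has appeared. One bond forms, C6-C3, and one bond breaks, N9-C3.

Reactant end of the path, transition state, product end: in that order, the labelled atoms' IAO charges, at B3LYP-D3(BJ)/def2-SVP, in e: C3 0.11, 0.09, 0.07; N9 -0.07, -0.03, -0.29; C7 0.18, 0.31, 0.22; C6 -0.09, -0.11, 0.02.

C7 is the alkene carbon that bears the amino group, placed between the central nitrogen and the dimethyl carbon, and among the labelled atoms C7 has become more positive by 0.13 e on the way to the transition state, more than any other.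

Again reactant end, transition state, product end of the path: the Wiberg orders (IAO basis, at B3LYP-D3(BJ)/def2-SVP) of the bonds that change: C6-C3 0.01, 0.56, 0.96; N9-C3 1.16, 0.83, 0.02; N9-C7 1.02, 1.45, 1.72; C7-C6 1.68, 1.03, 0.96.

The reacting atoms close a ring of four atoms at the transition state, in which the imine carbon C3 is held between its old partner N9 and its new partner C6. For these two contacts of C3 the calculation finds that among the bonds that form or break the one furthest along at the transition state is C6-C3, which forms, at 57% of its change in bond order; the one least far along is N9-C3, which breaks, at 29%.

The synchronicity at the transition state is 0.67: it is counted only over the bonds that form or break (C6-C3 and N9-C3), not over those that only change their order, and 1 would mean that all of them have gone through the same share of their change in bond order.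

In the mode that belongs to the single imaginary frequency of 181i cm-1 at the transition state, C6-C3 has the largest share of the stretching of the two forming and breaking bonds: 96%.

We come back to C7, where both of the bonds that only change their order end: the one to the nitrogen N9 and the one to the dimethyl carbon C6.

The Wiberg orders of an atom's own changing bonds, summed at the reactant end of the path, then at the transition state, then at the product end: C7 (N9-C7 and C7-C6): 2.70, 2.48, 2.68, with its lowest value at the transition state.

For the migration of the imine carbon from nitrogen to carbon across this four-atom ring, the computed path has a barrier of 44.5 kcal/mol in electronic energy above the minimum at the reactant end of the path at ωB97M-V/def2-TZVP//B3LYP-D3(BJ)/def2-SVP in the gas phase.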